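`C[C:1](=[O:3])[N:6](c1ccncc1)[Si:7](C)(C)C>>C/[C:1]([O:3][Si:7](C)(C)C)=[N:6]\c1ccncc1`

`C[C:1](=[O:3])[N:6](C(F)F)[Si:7](C)(C)C>>C/[C:1]([O:3][Si:7](C)(C)C)=[N:6]\C(F)F`

As drawn, from left to right, either reaction is a 1,3-shift of a silyl group from nitrogen to oxygen.

The single change between the two structures is the group on N6: a pyridine ring in the 4-pyridyl member, a difluoromethyl group in the difluoromethyl member. Everything else in the two starting molecules is identical. Each is an acetamide whose nitrogen, N6, carries a trimethylsilyl group, with silicon Si7, and the varied group as its third substituent. C1 is the carbonyl carbon, with a methyl group and a double bond to O3. In the 4-pyridyl member, N6 is attached to a carbon of a six-membered ring, and the ring's own nitrogen stands across the ring from that carbon. In the difluoromethyl member, N6 is attached to a single carbon that bears two fluorines and one hydrogen. In both reactions the new bond Si7-O3 forms and Si7-N6 breaks. C1-O3 drops to a single bond and N6-C1 rises to a double bond. The varied group sits directly on N6, an atom that loses its bond to silicon. Each product is a silyl imidate: C1 carries the methyl group, O3 with the trimethylsilyl group on it, and a double bond to N6, which still holds the 4-pyridyl or difluoromethyl group.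

No lower barrier is named where the two lie within 1.0 kcal/mol; all barriers here come from one level, B3LYP-D3(BJ)/def2-SVP, in the gas phase; the geometries come from B3LYP-D3(BJ)/def2-SVP for both kinds of energy, the harmonic frequencies from the same level; a barrier means, for both members, the height above the reactant at its lowest located minimum; the free energies are for 298.15 K, each molecule taken as an ideal gas at 1 atm.

For the 4-pyridyl member the barrier in electronic energy is 16.7 kcal/mol, for the difluoromethyl member it is 18.3 kcal/mol; between the two lies a gap of 1.6 kcal/mol, the 4-pyridyl member being the lower.

In free energy one finds a barrier of 17.6 kcal/mol for the 4-pyridyl member and of 17.3 kcal/mol for the difluoromethyl member; at 0.3 kcal/mol apart the two are too close to call.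

Going from electronic energy to free energy, the barrier of the 4-pyridyl member moves by +0.9 kcal/mol, that of the difluoromethyl member by -1.0 kcal/mol: the gap (the difluoromethyl member's barrier less the 4-pyridyl member's) goes from +1.6 kcal/mol to -0.3 kcal/mol and so moves by 1.9 kcal/mol.

Over 236 counted pairs, made of 163 reactions of this class, the median size of a barrier's move is 0.6 kcal/mol, that of a gap's move 0.5 kcal/mol; 1.2 kcal/mol or less is the move of eight gaps in ten; taken over the 158 pairs whose gap is called in electronic energy: the same order in free energy in 127, the other order in 2, too close to call in 29; this pair is one of those counted.

For a further pair of this class, the gap in electronic energy stands for the gap in free energy, give or take 1.2 kcal/mol in eight cases of ten; the barriers themselves move somewhat further: 0.6 kcal/mol in the median against 0.5 kcal/mol, less than twice as far; these numbers are on the change of the kind of energy alone, not on how true the harmonic treatment is.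

This pair's gap moves by 1.9 kcal/mol, beyond the allowance of 1.2 kcal/mol; and the order that is called in electronic energy cannot be called in free energy.

How often such an estimate holds was counted on some computed cases of the class; for further cases it may hold less often.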